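Groups at the reacting atoms first, read straight off the drawing. The reactant is `CC(=O)c1ccc([C:8]2=[CH:5][C@@H:6]([SiH3:1])[CH:3]=[CH:2]2)cc1`. C6 carries the silyl group, with Si1 as its silicon, plus one hydrogen, and it is the one saturated ring carbon. Its ring neighbours are C5 and C3, and each of those carries one hydrogen and nothing else. C8 carries the only other substituent, a phenyl ring with an acetyl group para to the bond to C8. C8 has no hydrogen and is bonded to C5 and C2, and C2 carries one hydrogen. So the aryl group stands two bonds from C6 and two bonds from C3, on neither of the carbons that Si1 is bonded to across the step. The product is `CC(=O)c1ccc([C:8]2=[CH:2][C@H:3]([SiH3:1])[CH:6]=[CH:5]2)cc1`. There C3 carries the silyl group and one hydrogen, with C2 and C6 as its ring neighbours. Written without labels, the two structures differ in just the handedness mark at the silyl-bearing carbon.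

As drawn, from left to right, this step is a [1,5]-sigmatropic shift of a silyl group around a cyclopentadiene ring.

Now the bonds, for my own later use. Si1-C3 forms and Si1-C6 breaks, so the silyl group goes from one ring carbon to its direct neighbour, C3 and C6 being adjacent in both drawings. The ring double bonds shift with it. Walking the reactant ring from C8: double to C5, single to C6, single to C3, double to C2, single back to C8. Walking the product ring from C8: double to C2, single to C3, single to C6, double to C5, single back to C8. Reading one walk against the other, C6-C5 rises to a double bond and C2-C8 rises to a double bond. C3-C2 drops to a single bond and C8-C5 drops to a single bond. The count for the step is one bond formed, one bond broken and four ring bonds changing order. C8 sits in a double bond on both sides, with its partner switched from C5 to C2, and it keeps the aryl group throughout. The cyclopentadiene ring has five carbons on both sides. The phenyl ring and the acetyl group take part in none of the drawn bond changes.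

A bond's progress is the share made of its change in Wiberg bond order from end to end of the path; the energies, electronic, in the gas phase, at B3LYP-D3(BJ)/def2-SVP, count from the minimum at the reactant end of the path. The step has a barrier of 14.1 kcal/mol and a reaction energy of -0.2 kcal/mol. The saddle point has Si1-C3 at 2.16 Å (bond order 0.42) and Si1-C6 at 2.16 Å (bond order 0.42). At the saddle point the two forming and breaking bonds have come 50% of their way on the mean; its class, 152 steps computed alike, has a median of 51%, with eight of ten from 49% to 54%: this step lies at the lower edge of that span, within a point of its end. Of these steps the half with a reaction energy of +1.4 kcal/mol or under has its saddle points at a median of 50%, the other half at 52%: in this class the bonds have come less far at the saddle points of the steps with the lower reaction energies; this step is of the half with the lower reaction energies. Beside two other classes computed alike, from the most downhill on, each with its median reaction energy and the median of how far the bonds have come at its saddle points: a retro-Diels-Alder loss of dinitrogen from a 3,6-dihydropyridazine to a diene, 274 steps: -31.5 kcal/mol, 38%; a transfer of two hydrogens from formic acid to a carbonyl group, drawn as one step, 66 steps: -17.7 kcal/mol, 42%; this step's class, 152 steps: +1.4 kcal/mol, 51%. Within 3 points of the median of this step's class: there lie eight of ten or more of its steps, and so much a next step of the class has to allow for; less far the lower that next step's reaction energy.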